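Bonds to track in `C/[N:5]=[C:2](C1CC1)/[CH:7]=[C:4](/C)[O:9][C:1](C)=O>>C[N:5](/[C:2](C1CC1)=[CH:7]\[C:4](C)=[O:9])[C:1](C)=O`: N5-C1 forms and O9-C1 breaks. The acetyl carbon C1 is bonded to O9 on the left side and to N5 on the right side, and its carbonyl oxygen and methyl group stay as drawn. The chain between N5 and O9 has to change too: C2-C7 rises to a double bond, C4-O9 rises to a double bond, N5-C2 drops to a single bond and C7-C4 drops to a single bond. On both sides C2 carries the cyclopropyl group, C4 carries a methyl group and N5 carries a methyl group. As drawn, from left to right, this step is a 1,5-shift of an acyl group from oxygen to nitrogen.

The saddle point and the minima on both sides were optimised at B3LYP-D3(BJ)/def2-SVP in gas phase, and every other level in these notes is a single point on those geometries. Open questions for later me: how high is the saddle point above the reactant, how far does that number differ from level to level, and what does the reaction energy come to at each level? Convention for everything below: unless something else is named, an energy here is an electronic energy at B3LYP-D3(BJ)/def2-SVP in the gas phase, and a barrier is counted from the reactant at its lowest located minimum.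

Shifts go down in my notes before barriers, one level at a time. The opening entry is B3LYP/def2-SVP, and for that pair, at B3LYP-D3(BJ)/def2-SVP, in electronic energy, the D3(BJ) dispersion term moves the barrier, counted from the reactant at its lowest located minimum, by 0.2 kcal/mol, which counts as about the same. The next entry has another name and another basis set at once. In electronic energy in the gas phase, the change from B3LYP-D3(BJ)/def2-SVP to M06-2X/def2-TZVP//B3LYP-D3(BJ)/def2-SVP raises the barrier, counted from the reactant at its lowest located minimum, by 2.8 kcal/mol. One more entry of that sort comes now. In electronic energy in the gas phase, the change from B3LYP-D3(BJ)/def2-SVP to ωB97M-V/def2-TZVP//B3LYP-D3(BJ)/def2-SVP raises the barrier, counted from the reactant at its lowest located minimum, by 2.3 kcal/mol. Then a pair of levels with one name and two basis sets, the split-valence one taken up front. In electronic energy in the gas phase, the change from B3LYP-D3(BJ)/def2-SVP to ωB97X-D/def2-SVP//B3LYP-D3(BJ)/def2-SVP moves the barrier, counted from the reactant at its lowest located minimum, by 0.9 kcal/mol, which counts as about the same. Its partner closes the list of shifts. In electronic energy in the gas phase, the change from B3LYP-D3(BJ)/def2-SVP to ωB97X-D/def2-TZVP//B3LYP-D3(BJ)/def2-SVP raises the barrier, counted from the reactant at its lowest located minimum, by 2.2 kcal/mol.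

Now the barriers themselves, in the same order of levels. With the saddle point and the minima on both sides kept as optimised at B3LYP-D3(BJ)/def2-SVP, the barrier in electronic energy above the reactant at its lowest located minimum in the gas phase comes to 4.9 kcal/mol at B3LYP-D3(BJ)/def2-SVP, 5.2 kcal/mol at B3LYP/def2-SVP, 7.7 kcal/mol at M06-2X/def2-TZVP, 7.3 kcal/mol at ωB97M-V/def2-TZVP, 5.8 kcal/mol at ωB97X-D/def2-SVP and 7.2 kcal/mol at ωB97X-D/def2-TZVP.

Reaction energies get their own paragraph, in that same order again. For the step as drawn, the calculation opens with a reaction energy in electronic energy between the separate, relaxed molecules of the two sides at B3LYP-D3(BJ)/def2-SVP in the gas phase that comes to -12.9 kcal/mol. Beside it stands a reaction energy in electronic energy between the separate, relaxed molecules of the two sides at B3LYP/def2-SVP//B3LYP-D3(BJ)/def2-SVP in the gas phase that comes to -11.7 kcal/mol. Next in the notes comes a reaction energy in electronic energy between the separate, relaxed molecules of the two sides at M06-2X/def2-TZVP//B3LYP-D3(BJ)/def2-SVP in the gas phase that comes to -10.5 kcal/mol. The entry after that is a reaction energy in electronic energy between the separate, relaxed molecules of the two sides at ωB97M-V/def2-TZVP//B3LYP-D3(BJ)/def2-SVP in the gas phase that comes to -11.2 kcal/mol. The pair with one name begins with a reaction energy in electronic energy between the separate, relaxed molecules of the two sides at ωB97X-D/def2-SVP//B3LYP-D3(BJ)/def2-SVP in the gas phase that comes to -13.5 kcal/mol. Its partner gives a reaction energy in electronic energy between the separate, relaxed molecules of the two sides at ωB97X-D/def2-TZVP//B3LYP-D3(BJ)/def2-SVP in the gas phase that comes to -12.2 kcal/mol.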